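`O=[S@:3]1[CH2:1][C:5](Oc2ccccc2)=[CH:2][CH2:6][O:8]1`

How high is the barrier of the step below, and how does that number change with the kind of energy and the level of theory?

The reactant holds a six-membered ring made of S3, C1, C5, C2, C6 and O8. S3 bears an oxygen outside the ring and is bonded to the methylene carbon C1 and to the ring oxygen O8, and O8 is joined to the methylene carbon C6. C5 carries the phenoxy group and is double-bonded to C2. The step as drawn is `O=[S@:3]1[CH2:1][C:5](Oc2ccccc2)=[CH:2][CH2:6][O:8]1>>O=[S:3]=[O:8].c1ccc(O[C:5](=[CH2:1])[CH:2]=[CH2:6])cc1`. The step drawn here, read from left to right, is a retro-hetero-Diels-Alder loss of sulfur dioxide from a sultine to a diene. Two bonds break, C1-S3 and C6-O8. C1-C5 rises to a double bond, C2-C6 rises to a double bond, O8-S3 rises to a double bond, and C5-C2 drops to a single bond. The transition state is endo, and its reacting atoms form a ring of six atoms.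

How high does the saddle point lie, how far does its height move from one kind of energy to the next, and how far from one level to another? Where does the step end?

Throughout, energies are given in electronic energy at ωB97M-V/def2-TZVP//B3LYP-D3(BJ)/def2-SVP in the gas phase, unless something else is named, and a barrier is counted from the reactant at its lowest located minimum. The starting point is a 21.0 kcal/mol barrier in electronic energy above the reactant at its lowest located minimum at ωB97M-V/def2-TZVP//B3LYP-D3(BJ)/def2-SVP in the gas phase.

The next kind of energy brings a 19.3 kcal/mol barrier in electronic energy with zero-point energy above the reactant at its lowest located minimum at ωB97M-V/def2-TZVP//B3LYP-D3(BJ)/def2-SVP in the gas phase. As a shift, going from electronic energy to electronic energy with zero-point energy at B3LYP-D3(BJ)/def2-SVP in the gas phase lowers the barrier, counted from the reactant at its lowest located minimum, by 1.7 kcal/mol. Enthalpy comes next, with a 19.4 kcal/mol barrier in enthalpy above the reactant at its lowest located minimum at ωB97M-V/def2-TZVP//B3LYP-D3(BJ)/def2-SVP in the gas phase. Taken as a shift, going from electronic energy to enthalpy at B3LYP-D3(BJ)/def2-SVP in the gas phase lowers the barrier, counted from the reactant at its lowest located minimum, by 1.6 kcal/mol.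

The free energy of activation is the Gibbs energy of the saddle point minus that of the reactant, at a stated temperature and standard state. For this step the calculation finds a 19.1 kcal/mol barrier in free energy (harmonic, 1 atm) above the reactant at its lowest located minimum at ωB97M-V/def2-TZVP//B3LYP-D3(BJ)/def2-SVP in the gas phase. Seen as a shift, going from electronic energy to free energy (harmonic, 1 atm) at B3LYP-D3(BJ)/def2-SVP in the gas phase lowers the barrier, counted from the reactant at its lowest located minimum, by 1.9 kcal/mol. The treatment of the low modes is the next thing to vary, and the step then has a 19.1 kcal/mol barrier in free energy (low modes after Grimme, 1 atm) above the reactant at its lowest located minimum at ωB97M-V/def2-TZVP//B3LYP-D3(BJ)/def2-SVP in the gas phase. The standard state comes last. The harmonic treatment gives a 19.1 kcal/mol barrier in free energy (harmonic, 1 M) above the reactant at its lowest located minimum at ωB97M-V/def2-TZVP//B3LYP-D3(BJ)/def2-SVP in the gas phase. The Grimme treatment gives a 19.1 kcal/mol barrier in free energy (low modes after Grimme, 1 M) above the reactant at its lowest located minimum at ωB97M-V/def2-TZVP//B3LYP-D3(BJ)/def2-SVP in the gas phase.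

The structures now stay as they are and the method changes. Keeping the structures of the saddle point and of the minima on both sides as B3LYP-D3(BJ)/def2-SVP gave them, the barrier in electronic energy above the reactant at its lowest located minimum in the gas phase is 17.7 kcal/mol at B3LYP-D3(BJ)/def2-SVP, 24.3 kcal/mol at M06-2X/6-311+G(d,p), 26.2 kcal/mol at M06-2X/6-31G(d), 18.1 kcal/mol at PBE0-D3(BJ)/def2-TZVP and 21.0 kcal/mol at ωB97M-V/def2-TZVP. Set against the level of the geometries, going from B3LYP-D3(BJ)/def2-SVP to M06-2X/6-311+G(d,p)//B3LYP-D3(BJ)/def2-SVP, in electronic energy in the gas phase, raises the barrier, counted from the reactant at its lowest located minimum, by 6.6 kcal/mol. In the same comparison, going from B3LYP-D3(BJ)/def2-SVP to M06-2X/6-31G(d)//B3LYP-D3(BJ)/def2-SVP, in electronic energy in the gas phase, raises the barrier, counted from the reactant at its lowest located minimum, by 8.5 kcal/mol. Likewise, going from B3LYP-D3(BJ)/def2-SVP to PBE0-D3(BJ)/def2-TZVP//B3LYP-D3(BJ)/def2-SVP, in electronic energy in the gas phase, moves the barrier, counted from the reactant at its lowest located minimum, by 0.4 kcal/mol, which counts as about the same.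

The path ends at sulfur dioxide, `O=S=O`, and the diene `[CH2:6]=[CH:2][C:5](=[CH2:1])Oc1ccccc1`, which has the phenoxy group on C5. The step has a reaction energy of 7.2 kcal/mol in electronic energy between the minima at the two ends of the path at B3LYP-D3(BJ)/def2-SVP in the gas phase. The step has a reaction energy of 5.6 kcal/mol in electronic energy between the minima at the two ends of the path at ωB97M-V/def2-TZVP//B3LYP-D3(BJ)/def2-SVP in the gas phase.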